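I look at `N#C[CH2:6][C@H:4](C(F)(F)F)[O:5][CH:9]=[O:7]>>N#C/[CH:6]=[CH:4]/C(F)(F)F.[O:5]=[CH:9][OH:7]` and list the bonds. H6-O7 has to form. H6-C6 and C4-O5 have to break. C6-C4 rises to a double bond. O5-C9 rises to a double bond. C9-O7 drops to a single bond. I trace the atoms. H6 leaves C6 and ends on O7. O5 leaves C4 and stays on C9. The cyano group stays on C6, and the trifluoromethyl group stays on C4.

The step drawn here, read from left to right, is an ester pyrolysis (syn elimination of an acid from a carboxylic or carbonic ester).

Now the structures behind the numbers. The saddle point and the minima on both sides were optimised at B3LYP-D3(BJ)/def2-SVP in the gas phase. At that saddle point the reacting atoms form a ring of six atoms: H6, C6, C4, O5, C9 and O7. Every other level I use is a single point on those geometries.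

What stays open? How high is the barrier at each level? What is the reaction energy at each level? How far does each barrier lie from the one at the geometry's own level?

What follows is electronic energy at B3LYP-D3(BJ)/def2-SVP in the gas phase, with each barrier counted from the reactant at its lowest located minimum, wherever nothing else is named.

I begin with the geometry's own level. The calculation gives a barrier of 44.7 kcal/mol in electronic energy above the reactant at its lowest located minimum at B3LYP-D3(BJ)/def2-SVP in the gas phase. For the two sides of the step I note an 18.8 kcal/mol reaction energy in electronic energy between the separate, relaxed molecules of the two sides at B3LYP-D3(BJ)/def2-SVP in the gas phase.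

I turn to the next level on my list. The step now has a barrier of 48.1 kcal/mol in electronic energy above the reactant at its lowest located minimum at B3LYP/6-31G(d)//B3LYP-D3(BJ)/def2-SVP in the gas phase. Its two sides come with a 16.9 kcal/mol reaction energy in electronic energy between the separate, relaxed molecules of the two sides at B3LYP/6-31G(d)//B3LYP-D3(BJ)/def2-SVP in the gas phase. With B3LYP-D3(BJ)/def2-SVP as the reference, B3LYP/6-31G(d)//B3LYP-D3(BJ)/def2-SVP gives a barrier, counted from the reactant at its lowest located minimum, that is 3.4 kcal/mol higher, in electronic energy in the gas phase.

I take the next level. Computed on the same structures, the step has a barrier of 47.7 kcal/mol in electronic energy above the reactant at its lowest located minimum at B3LYP-D3(BJ)/6-31G(d)//B3LYP-D3(BJ)/def2-SVP in the gas phase. I write down a 21.2 kcal/mol reaction energy in electronic energy between the separate, relaxed molecules of the two sides at B3LYP-D3(BJ)/6-31G(d)//B3LYP-D3(BJ)/def2-SVP in the gas phase for its two sides. With B3LYP-D3(BJ)/def2-SVP as the reference, B3LYP-D3(BJ)/6-31G(d)//B3LYP-D3(BJ)/def2-SVP gives a barrier, counted from the reactant at its lowest located minimum, that is 3.0 kcal/mol higher, in electronic energy in the gas phase.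

Two levels remain. The saddle point of this step has a barrier of 48.3 kcal/mol in electronic energy above the reactant at its lowest located minimum at ωB97X-D/def2-SVP//B3LYP-D3(BJ)/def2-SVP in the gas phase. I note a 21.2 kcal/mol reaction energy in electronic energy between the separate, relaxed molecules of the two sides at ωB97X-D/def2-SVP//B3LYP-D3(BJ)/def2-SVP in the gas phase for the two sides. With B3LYP-D3(BJ)/def2-SVP as the reference, ωB97X-D/def2-SVP//B3LYP-D3(BJ)/def2-SVP gives a barrier, counted from the reactant at its lowest located minimum, that is 3.6 kcal/mol higher, in electronic energy in the gas phase.

On to the last level. The same saddle point has a barrier of 48.8 kcal/mol in electronic energy above the reactant at its lowest located minimum at ωB97X-D/6-311+G(d,p)//B3LYP-D3(BJ)/def2-SVP in the gas phase. Its two sides come with a 16.2 kcal/mol reaction energy in electronic energy between the separate, relaxed molecules of the two sides at ωB97X-D/6-311+G(d,p)//B3LYP-D3(BJ)/def2-SVP in the gas phase. With B3LYP-D3(BJ)/def2-SVP as the reference, ωB97X-D/6-311+G(d,p)//B3LYP-D3(BJ)/def2-SVP gives a barrier, counted from the reactant at its lowest located minimum, that is 4.1 kcal/mol higher, in electronic energy in the gas phase.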